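The structure is drawn here: `FC(C(C(F)(F)C(F)([C:5](F)([C:2](=[O:6])[NH:3][c:1]1nn[nH]n1)F)F)(F)F)(C(F)(F)C(F)(F)F)F`. Start at the terminal carbon of the fluorinated chain and walk along its carbons, each bearing fluorines, to C5, the last of them. C5 is bonded to the carbonyl carbon C2, which carries O6 and N3. N3 bears H3 and, through C1, the tetrazole ring. The moving part is C2-N3. The motion is a rotation about the bond from carbon to nitrogen in an N-aryl amide. Start and end share this one drawing, with no bond formed or broken. Both energies and geometries rest on OrbMol v2, which is a neural network potential.

The forecaster read the start as the familiar secondary amide arrangement, with C1 on the side of O6, and the end as the form that pressed the tetrazole ring against C5 and its fluorines. The forecaster judged that the long chain mattered only through C5, which left C2 strongly electron-poor and increased the demand on the nitrogen lone pair, while the electron-poor ring pulled on that same lone pair. That competition led the forecaster to place the barrier a little below that of a simple alkyl amide and near that of an ordinary anilide. The start also seemed imperfectly relaxed, as the ring nitrogens flanking C1 offered no friendly hydrogen to O6 and one repelled it, which trimmed both the barrier and the gap between end and start. Contacts between ring nitrogen lone pairs and fluorines, along with a poor steric fit, still kept the end above the start, though only by a little. At the transition state, the forecaster reasoned, the lone pair left conjugation with the carbonyl and N3 pyramidalised, while the electron-poor groups on both sides helped C2-N3 stretch.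

The potential approximates ωB97M-V/def2-TZVPD. The side of O6 is held by C1 at the outset and by H3 at the finish. Gas-phase electronic energy is meant, measured from the first minimum. The step passes over a barrier of 16.0 kcal/mol. The path was followed from a single initial conformer. The step ends 5.1 kcal/mol above its start, leaving a barrier of 10.9 kcal/mol for the way back. At the outset C2-N3 is 1.36 Å, at the top 1.43 Å, at the finish 1.37 Å. The torsion angle O6-C2-N3-H3 reads 72° at the top, against about 180° at the outset and about 5° at the finish. At the top the torsion angle O6-C2-N3-C1 comes to -61°; it is about 5° at the outset and about -160° at the finish. At the top both groups on N3 lean toward O6, one on each face of the carbonyl plane. A turn about N3-C1 comes with the motion. At the outset the angle sum at N3 is 360°, at the top about 345°, at the finish 358°. At the top C2-O6 is 1.19 Å; it is 1.20 Å at the outset and 1.20 Å at the finish. C2-C5 is 1.55 Å at all three points. Only one of the two ways over the top was computed.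

For the barrier the guess came to 13.5 kcal/mol, 2.5 kcal/mol too low. The guess for end minus start, 2.5 kcal/mol, turned out 2.6 kcal/mol too low. The guess of 1.43 Å for the axis at the transition state met the computed value.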